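The drawing of `CCC[C@H:4]1[CH2:1][CH2:3][C:7]1=O` says this much: C4 carries the propyl group, C7 carries the carbonyl oxygen, and C1 and C3 are plain methylene groups. C1 sits next to C4, and C3 sits next to C7. The molecule is a four-membered ring. The products are the ketene `CCC[CH:4]=[C:7]=O` and ethylene `[CH2:1]=[CH2:3]`. Two bonds break, C4-C1 and C3-C7. C4-C7 rises to a double bond, and so does C1-C3.

What can the drawing not tell? It gives no cost for any of this. The forecaster reasoned that the carbonyl group would let the ring open unevenly, with C3-C7 stretching before C4-C1. It expected the propyl group to give the developing ketene end some stabilization. It expected diradical character at C1 and C3 in the transition state. The forecaster judged that the barrier should lie above typical pericyclic values and below a simple bond homolysis. For the reaction energy, the forecaster reasoned that two single bonds would be lost and two pi bonds gained. It reasoned that the ketene pi bond would be weaker than a normal carbon-carbon pi bond. The forecaster concluded that the fragmentation should remain uphill in electronic energy.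

Before any number can be weighed, one has to ask what kind of number it is and where it starts. Here barriers are counted from the reactant at its lowest located minimum; unless something else is named they are given in electronic energy, in the gas phase, at ωB97M-V/def2-TZVP//B3LYP-D3(BJ)/def2-SVP. On that footing the calculation gives a barrier in electronic energy above the reactant at its lowest located minimum at ωB97M-V/def2-TZVP//B3LYP-D3(BJ)/def2-SVP in the gas phase that comes to 55.7 kcal/mol. The blind forecast of 52.0 kcal/mol for the barrier in electronic energy above the reactant at its lowest located minimum at ωB97M-V/def2-TZVP//B3LYP-D3(BJ)/def2-SVP in the gas phase lies 3.7 kcal/mol under the calculated value. What about the far end of the step? The computed energies yield a 30.4 kcal/mol reaction energy in electronic energy between the separate, relaxed molecules of the two sides at ωB97M-V/def2-TZVP//B3LYP-D3(BJ)/def2-SVP in the gas phase. The blind forecast of 21.0 kcal/mol for the reaction energy in electronic energy between the separate, relaxed molecules of the two sides at ωB97M-V/def2-TZVP//B3LYP-D3(BJ)/def2-SVP in the gas phase lies 9.4 kcal/mol under the calculated value.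

Which number, though, deserves the name of barrier? Each kind of energy has to be asked about in turn. What remains once zero-point vibrations are counted? There remains a barrier in electronic energy with zero-point energy above the reactant at its lowest located minimum at ωB97M-V/def2-TZVP//B3LYP-D3(BJ)/def2-SVP in the gas phase that comes to 53.1 kcal/mol. The thermal terms then leave a barrier in enthalpy above the reactant at its lowest located minimum at ωB97M-V/def2-TZVP//B3LYP-D3(BJ)/def2-SVP in the gas phase that comes to 53.4 kcal/mol. The free energy of activation is the free-energy difference between the saddle point and the reactant, the quantity that goes into a rate. The harmonic treatment yields a barrier in free energy (harmonic, 1 atm) above the reactant at its lowest located minimum at ωB97M-V/def2-TZVP//B3LYP-D3(BJ)/def2-SVP in the gas phase that comes to 52.6 kcal/mol. Treating the low modes another way yields a barrier in free energy (low modes after Grimme, 1 atm) above the reactant at its lowest located minimum at ωB97M-V/def2-TZVP//B3LYP-D3(BJ)/def2-SVP in the gas phase that comes to 52.8 kcal/mol. What does the standard state do? The other choice brings a barrier in free energy (harmonic, 1 M) above the reactant at its lowest located minimum at ωB97M-V/def2-TZVP//B3LYP-D3(BJ)/def2-SVP in the gas phase that comes to 52.6 kcal/mol, and beside it a barrier in free energy (low modes after Grimme, 1 M) above the reactant at its lowest located minimum at ωB97M-V/def2-TZVP//B3LYP-D3(BJ)/def2-SVP in the gas phase that comes to 52.8 kcal/mol.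

Does the electronic barrier depend on the method applied to fixed structures? On the geometries optimised at B3LYP-D3(BJ)/def2-SVP, the saddle point's and those of the minima on both sides, the barrier in electronic energy above the reactant at its lowest located minimum in the gas phase comes to 51.7 kcal/mol at B3LYP-D3(BJ)/def2-SVP, 53.9 kcal/mol at M06-2X/6-311+G(d,p), 56.0 kcal/mol at ωB97X-D/def2-TZVP and 55.7 kcal/mol at ωB97M-V/def2-TZVP. Set against B3LYP-D3(BJ)/def2-SVP, M06-2X/6-311+G(d,p)//B3LYP-D3(BJ)/def2-SVP raises the barrier, counted from the reactant at its lowest located minimum, by 2.2 kcal/mol, both in electronic energy in the gas phase. Likewise, set against B3LYP-D3(BJ)/def2-SVP, ωB97X-D/def2-TZVP//B3LYP-D3(BJ)/def2-SVP raises the barrier, counted from the reactant at its lowest located minimum, by 4.4 kcal/mol, both in electronic energy in the gas phase.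

The last thing to ask is what a surrounding medium does. For toluene, going from the gas phase to a conductor-like polarizable continuum model of toluene at B3LYP-D3(BJ)/def2-SVP, in electronic energy, lowers the barrier, counted from the reactant at its lowest located minimum, by 1.3 kcal/mol. The second model gives its own answer: going from the gas phase to the SMD (solvation model based on density) continuum model of toluene at B3LYP-D3(BJ)/def2-SVP, in electronic energy, moves the barrier, counted from the reactant at its lowest located minimum, by 0.3 kcal/mol, which counts as about the same. For acetonitrile, going from the gas phase to a conductor-like polarizable continuum model of acetonitrile at B3LYP-D3(BJ)/def2-SVP, in electronic energy, lowers the barrier, counted from the reactant at its lowest located minimum, by 2.5 kcal/mol. The second model once more has its say: going from the gas phase to the SMD (solvation model based on density) continuum model of acetonitrile at B3LYP-D3(BJ)/def2-SVP, in electronic energy, lowers the barrier, counted from the reactant at its lowest located minimum, by 1.6 kcal/mol.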